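In `CC[C:7]#[N+:3][CH2-:1].C[Si](C)(C)[C:8]#[CH:4]>>CC[C:7]1=[N:3][CH2:1][CH:4]=[C:8]1[Si](C)(C)C` the bonds to make are C7-C8 and C1-C4. The step drawn here, read from left to right, is a 1,3-dipolar cycloaddition of a nitrile ylide to an alkyne.

The ylide `CC[C:7]#[N+:3][CH2-:1]` has three atoms at its core: C1, a methylene carbon with the formal negative charge, is bonded to N3, which holds the formal positive charge, and N3 is triple-bonded to C7, which carries an ethyl group. The alkyne `C[Si](C)(C)[C:8]#[CH:4]` has its triple bond between C8 and C4: C4 is the terminal carbon, with one hydrogen, and C8 carries a trimethylsilyl group. The product is `CC[C:7]1=[N:3][CH2:1][CH:4]=[C:8]1[Si](C)(C)C`, a neutral molecule with no formal charges on any atom. It is a five-membered ring with one nitrogen atom and two double bonds. The pairing is specific: the silyl-bearing carbon C8 bonds to the ethyl-bearing carbon C7, and the hydrogen-bearing carbon C4 bonds to the methylene carbon C1. No bond is lost outright: C8-C4 goes from triple to double, and the link between N3 and C7 also goes from triple to double.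

By reaction energy is meant the difference between the separate, relaxed molecules of the two sides; the two levels differ in how the energy is computed, not in the structures: the geometries are those of B3LYP-D3(BJ)/def2-SVP; electronic energies in the gas phase are used throughout. For this step the calculation gives a reaction energy of -79.4 kcal/mol at B3LYP/def2-SVP and of -87.9 kcal/mol at B3LYP-D3(BJ)/def2-SVP: a shift of -8.5 kcal/mol. Among the 296 steps counted for this class, the median shift is -7.3 kcal/mol and eight of ten fall between -9.4 kcal/mol and -5.8 kcal/mol; among those counted, this step lies inside that span. For a further step of this class, the reaction energy at B3LYP-D3(BJ)/def2-SVP is estimated as the one at B3LYP/def2-SVP less 7.3 kcal/mol, allowing 2.1 kcal/mol, that span's farthest reach from its median; it is the shift's spread that the margin measures: how near either level comes to the true value is another matter. On this step: -79.4 kcal/mol less 7.3 kcal/mol gives -86.7 kcal/mol; the calculation at B3LYP-D3(BJ)/def2-SVP has -87.9 kcal/mol, a gap of 1.2 kcal/mol, inside the margin.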